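How high is the climb when this ketone gives up carbon monoxide, `C[C:8]1=[C:7](c2ccncc2)[CH2:2][C:6](=[O:4])[CH2:3]1>>C[C:8]([C:7](c1ccncc1)=[CH2:2])=[CH2:3].[C-:6]#[O+:4]`, and what does its transition state look like?

The forecaster thought that the five-membered ring should expel C6 with its oxygen as carbon monoxide, and that both bonds holding C6 should be cleaved in one event. Before we go on with that reasoning, here is what the drawing itself shows. C6 carries the oxygen and stands between the two methylene carbons C2 and C3. C2 is joined to C7, which bears the pyridyl ring, and C3 is joined to C8, which bears the methyl group. C7 and C8 share the double bond of the ring, so the ring holds five atoms: C2, C3, C6, C7 and C8. Two bonds break, C2-C6 and C3-C6. C2-C7 rises to a double bond, C8-C3 rises to a double bond, and C7-C8 drops to a single bond.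

Now back to the forecaster. The forecaster judged that the climb should be eased by the conjugation of the new diene and by the carbon monoxide triple bond forming as the two ring bonds stretch. It reasoned that the pyridyl ring on C7 should extend the conjugation from the forming C2-C7 double bond. It thought that the methyl group should donate weakly into C8. The forecaster concluded that the barrier should stay beneath that of a simple carbon-carbon homolysis. It guessed a single figure for the height.

The forecaster reasoned that the two breaking bonds should stretch unequally. It argued, mistakenly, that the pyridyl ring on C7 should better accommodate the partial radical or anionic character building on C2; C7 is the middle carbon of the allyl unit C2-C7-C8, so that character does not spread into the pyridyl ring. It expected C2-C6 to be the longer bond at the transition state and C3-C6 the shorter. It guessed a length for each. The forecaster concluded that the transition state should stand in the middle of the path, since the bonds would be partly broken.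

Now let us turn to the calculation. The step drawn here, read from left to right, is a cheletropic loss of carbon monoxide from a cyclic ketone to a diene. The path runs in one stage. Start with the two ring bonds in the reactant, where the optimised structure has C2-C6 at 1.53 Å at the reactant end of the path and C3-C6 at 1.53 Å. Next comes C2-C6 at 2.08 Å at the transition state, and the forecast of 2.35 Å for C2-C6 came out 0.27 Å too long. The other ring bond shows C3-C6 at 2.16 Å, and the forecast of 2.10 Å for C3-C6 came out 0.06 Å too short, which counts as a hit. Set side by side, C3-C6 at the transition state, 2.16 Å, is longer than C2-C6, 2.08 Å. The guess that C2-C6 would be the longer bond did not hold.

A length alone leaves open how much bonding remains, and a second measure speaks to that. The charges are IAO charges and the bond orders are of Wiberg's kind, in the IAO basis, at B3LYP-D3(BJ)/def2-SVP. The bond order of C2-C6 at the transition state, 0.43, and that of C3-C6, 0.38, are about the same. The three carbon-carbon bonds of the diene unit carry a bond order of 1.38 for C2-C7 at the transition state, a bond order of 1.43 for C8-C3 and a bond order of 1.34 for C7-C8. The carbon-oxygen bond carries a bond order of 2.25 for C6-O4. Counting from reactant to product, C2-C6 stands at 56% of its change in bond order, and C3-C6 stands at 61% of its change in bond order. On average the two breaking bonds stand at 58% of their change in bond order. C3-C6 and C2-C6 are about equally far along at the transition state. As for the place of this saddle point on the path, the blind forecast that the transition state would be central holds: this is a central transition state.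

That leaves the energy, the question you asked first. Unless something else is named, an energy here is a free energy (low modes after Grimme, 1 M) at ωB97M-V/def2-TZVP on geometries from B3LYP-D3(BJ)/def2-SVP in the gas phase, and a barrier is counted from the minimum at the reactant end of the path. Across the step as a whole stands a reaction energy in free energy (low modes after Grimme, 1 M) between the minima at the two ends of the path at ωB97M-V/def2-TZVP//B3LYP-D3(BJ)/def2-SVP in the gas phase that comes to 19.6 kcal/mol. A surrounding medium is a further question, and two continuum models give a look at it. Going from the gas phase to the SMD (solvation model based on density) continuum model of toluene at B3LYP-D3(BJ)/def2-SVP, in electronic energy, raises the barrier, counted from the reactant at its lowest located minimum, by 3.6 kcal/mol. Going from the gas phase to the SMD (solvation model based on density) continuum model of acetonitrile at B3LYP-D3(BJ)/def2-SVP, in electronic energy, raises the barrier, counted from the reactant at its lowest located minimum, by 4.7 kcal/mol. The barrier itself comes last, checked across several methods. With the saddle point and the minima on both sides kept as optimised at B3LYP-D3(BJ)/def2-SVP, the barrier in free energy (low modes after Grimme, 1 M) above the minimum at the reactant end of the path in the gas phase comes to 53.2 kcal/mol at B3LYP-D3(BJ)/def2-SVP, 54.2 kcal/mol at M06-2X/6-31G(d), 52.7 kcal/mol at M06-2X/def2-TZVP, 56.7 kcal/mol at PBE0-D3(BJ)/def2-TZVP and 54.7 kcal/mol at ωB97M-V/def2-TZVP. The blind forecast of 42.0 kcal/mol for the barrier in free energy (low modes after Grimme, 1 M) above the minimum at the reactant end of the path at ωB97M-V/def2-TZVP//B3LYP-D3(BJ)/def2-SVP in the gas phase came out 12.7 kcal/mol too low.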